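Question: how does the carbamoyl group of `C[C@H:7]([C:8](N)=O)[C:2](=[O:1])O` move from carbon to oxygen to give `C/C=C(/O)OC(N)=O`, where does the top of the path lie, and how high is it?

Read the drawn structures to begin with. C7 is a carbon that carries a methyl group, one hydrogen, and two carbonyl carbons. One of these is C2, the carbon of the carboxylic acid group, which bears a hydroxyl group and is doubly bonded to O1. The other is C8, the carbon of the primary amide group, which bears an amino group and its own carbonyl oxygen. In the product C8 has left C7 and sits on O1. Written with labels, the step is `C[C@@H:7]([C:2](O)=[O:1])[C:8](N)=O>>C/[CH:7]=[C:2](/O)[O:1][C:8](N)=O`. One bond forms, C8-O1. One bond breaks, C7-C8. In the same step C7-C2 rises to a double bond and C2-O1 drops to a single bond. The reacting atoms C7, C2, O1 and C8 form a ring of four atoms at the transition state.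

What would one expect from these structures alone? The forecaster reasoned that a shift across four centres should be thermally difficult. It reasoned that the enolate-like character of the C7, C2, O1 fragment would help somewhat, but that the geometric penalty of the small ring should decide the height of the barrier. On timing, the forecaster expected the bond from C7 to the amide carbon to lengthen first, and it expected the bond to oxygen to form only once C8 had swung toward O1. The forecaster pictured a motion through one saddle point that would read as two stages. The forecaster thought that cleaving the carbon-carbon bond would be the costly part. It concluded that the transition state should lie near the middle of the path.

Now follow the path from the reactant end. Two conventions are needed: what follows is electronic energy at B3LYP-D3(BJ)/def2-SVP in the gas phase wherever nothing else is named, with each barrier counted from the minimum at the reactant end of the path, and by bond order is meant the Wiberg bond order in the IAO basis. The thing to look at on the way to the top is the pair of distances from C8, one to C7 and one to O1. 26% into the stretch of the path in which the bonds change, the electronic energy at B3LYP-D3(BJ)/def2-SVP in the gas phase stands at 66.4 kcal/mol above the minimum at the reactant end of the path; C8-O1 is 1.96 Å long (bond order 0.19), C7-C8 is 2.07 Å long (0.54). The top of the path comes next, and the calculation places there a barrier of 74.4 kcal/mol in electronic energy above the minimum at the reactant end of the path at B3LYP-D3(BJ)/def2-SVP in the gas phase. A second functional on the same geometries yields a barrier of 76.3 kcal/mol in electronic energy above the minimum at the reactant end of the path at ωB97M-V/def2-TZVP//B3LYP-D3(BJ)/def2-SVP in the gas phase. On the height, the blind forecast of 55.0 kcal/mol for the barrier in electronic energy above the minimum at the reactant end of the path at B3LYP-D3(BJ)/def2-SVP in the gas phase was 19.4 kcal/mol too low. As to where the saddle point lies, the blind forecast that the transition state would be central holds: judged by how far the bond changes have come, the transition state is central. Now the sequence of the two bonds at C8. The forecast that C7-C8 would change before C8-O1 along the path has the numbers leaning in its favour: the bond orders on the way to the top put C7-C8 ahead, though it does not lead by enough on every measure for a firm call. The forecast that the path would run in two stages does not hold: the path has a single stage. What remains is to see where C8 stands at the product end of the stretch, again through its distances to C7 and O1. 99% into the stretch of the path in which the bonds change, the electronic energy at B3LYP-D3(BJ)/def2-SVP in the gas phase stands at 30.3 kcal/mol above the minimum at the reactant end of the path; C8-O1 is 1.40 Å long (bond order 0.92), C7-C8 is 3.00 Å long (0.01).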